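What do the drawn structures alone tell us? The reactant `C=[C:6](/[C:1](N)=[CH:8]\C)[N:4](C)N` is an open chain. C6 carries a terminal methylene group, the nitrogen N4 and the carbon C1. N4 bears a methyl group and an amino group. C1 bears an amino group of its own and is drawn with a double bond to C8, and C8 carries a methyl group and one hydrogen. In the product `C=[C:6]1[C-:1](N)[C@H:8](C)[N@@+:4]1(C)N` a four-membered ring has appeared. N4-C8 forms, while C1-C8 drops to a single bond. As drawn, N4 ends with a positive formal charge and C1 with a negative one. No atom is handed from one place to another.

What would one make of this without any number? The forecaster reasoned that a lone pair on nitrogen adds to the end of a double bond and that nothing else is transferred. It reasoned that the path should therefore run in one stage, with no intermediate on the way. The forecaster argued that a small ring would be costly to close. It thought that the delocalisation of the open chain would be given up. The forecaster judged that separated charges would find nothing to screen them in the gas phase. It expected the product to lie well above the reactant, so the transition state should be late. The forecaster concluded that the barrier would have to exceed that endothermicity and would be very high.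

Two conventions have to be fixed ahead of any number. On the energies, energies are given in electronic energy at B3LYP-D3(BJ)/def2-SVP in the gas phase, unless something else is named, and a barrier is counted from the minimum at the reactant end of the path. On the bonding, charges are IAO charges and bond orders are Wiberg bond orders in the IAO basis.

Now the path, from the reactant end. What matters at each point is how close N4 has come to C8, and what that has cost. 25% into the stretch of the path in which the bonds change, the electronic energy at B3LYP-D3(BJ)/def2-SVP in the gas phase stands at 52.3 kcal/mol above the minimum at the reactant end of the path; N4-C8 is 2.23 Å long (bond order 0.14).

Where does the top of the path come? By the calculation, the transition state comes at 72% of the stretch of the path in which the bonds change. Concerning its position, the blind forecast that the transition state would be late holds: judged by how far the bond changes have come, the transition state is late.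

What is left to look at beyond the top? The same pair of atoms, close to the product end of the stretch. 96% into the stretch of the path in which the bonds change, the electronic energy at B3LYP-D3(BJ)/def2-SVP in the gas phase stands at 65.5 kcal/mol above the minimum at the reactant end of the path; N4-C8 is 1.67 Å long (bond order 0.81).

Does the path show anything other than one continuous change? The blind forecast that the path would run in one stage holds: the path has a single stage.

How high is the climb, then? The path has a barrier in electronic energy above the minimum at the reactant end of the path at B3LYP-D3(BJ)/def2-SVP in the gas phase that comes to 69.6 kcal/mol. A single-point energy on the same geometries yields a barrier in electronic energy above the minimum at the reactant end of the path at ωB97M-V/def2-TZVP//B3LYP-D3(BJ)/def2-SVP in the gas phase that comes to 69.4 kcal/mol. On the height itself, the blind forecast of 46.0 kcal/mol for the barrier in electronic energy above the minimum at the reactant end of the path at B3LYP-D3(BJ)/def2-SVP in the gas phase lies 23.6 kcal/mol under the calculated value.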